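Four bonds have to change in `CCC[NH2+:3][BH3-:1].CC(C)(F)[CH:7]=[O:4]>>CCC[NH:3][BH2:1].CC(C)(F)[CH2:7][OH:4]`: H3-O4 and H1-C7 form, H3-N3 and B1-H1 break. As drawn, from left to right, this step is a transfer of two hydrogens from an amine borane to a carbonyl group.

Let us read the drawing atom by atom, taking our time. On the left, N3 carries a propyl chain and H3 and is joined to B1, which holds H1 among its three hydrogens. N3 bears a formal plus charge and B1 a formal minus charge. On the right, C7 is the aldehyde carbon, double-bonded to O4 and joined to a carbon that bears fluorine and two methyl groups. That carbon, like the propyl chain, takes part in none of the four bonds. H1 has to travel from B1 to C7, H3 has to travel from N3 to O4, and C7-O4 drops to a single bond. On the product side, N3 and B1 are still joined in `[BH2:1][NH:3]CCC`, both now without formal charge, and O4 carries the former H3 in `CC(C)(F)CO`.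

We have the atoms; now we want the path. Some terms to settle. Here the level is B3LYP-D3(BJ)/def2-SVP in the gas phase, energies are told in electronic energy and a barrier is measured from the complex of the two partners, save where something else is named. Bond orders are Wiberg bond orders in the IAO basis.

We keep our eyes on H3 and H1, the two atoms that have to move. At 2% of the stretch of the path in which the bonds change, the electronic energy at B3LYP-D3(BJ)/def2-SVP in the gas phase is 3.2 kcal/mol above the complex of the two partners, with H3-O4 at 1.76 Å (bond order 0.08), H1-C7 at 2.01 Å (0.07), H3-N3 at 1.04 Å (0.81), B1-H1 at 1.23 Å (0.88).

Where does the transition state lie? The transition state lies at 38% of the stretch of the path in which the bonds change. The climb to that saddle point comes out as a barrier of 7.0 kcal/mol above the complex of the two partners, in electronic energy at B3LYP-D3(BJ)/def2-SVP in the gas phase. Right beside it stands a barrier of 11.4 kcal/mol above the complex of the two partners, in electronic energy at ωB97M-V/def2-TZVP//B3LYP-D3(BJ)/def2-SVP in the gas phase.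

How far have the four bonds come there? Early or late is judged here by the bond orders: on average the four forming and breaking bonds have come 35% of their way at the transition state (early under 40%, late over 60%), which makes it early; the place on the way, in per cent of the stretch, is a second measure.

Do H3-O4 and H3-N3 change together or one after the other? Along the path H3-O4 and H3-N3 change together.

And the two bonds at H1, how far along are they at the transition state? B1-H1 and H1-C7 are about equally far along at the transition state. Along the path the bonds change in one stage.

Once more we look at H3 and H1. At 99% of the stretch of the path in which the bonds change, the electronic energy at B3LYP-D3(BJ)/def2-SVP in the gas phase is 13.4 kcal/mol below the complex of the two partners, with H3-O4 at 0.97 Å (bond order 0.80), H1-C7 at 1.11 Å (0.90), H3-N3 at 1.92 Å (0.07), B1-H1 at 2.04 Å (0.05).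

The path goes on beyond the point at 99% of that stretch: the energy there is still 5.1 kcal/mol above the minimum at the product end of the path. The whole path carries a -18.5 kcal/mol reaction energy between the minima at the two ends of the path, in electronic energy at B3LYP-D3(BJ)/def2-SVP in the gas phase.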